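The forecaster had the drawn structures, the list of bonds that change, the level and the medium, and it had no number from any calculation.

The step is drawn as `C[C@@:5]12CC[C@@H:1]([N:2]=[N:8]1)[N:7]=[N:6]2>>C[C:5]1=[N:8][N:2]=[CH:1]CC1.[N:7]#[N:6]`. As drawn, from left to right, this step is a retro-Diels-Alder loss of dinitrogen from the bicyclic adduct of an azine and an alkene.

On the left stands a bicyclic molecule with two bridgehead carbons. C5 carries the methyl group and C1 carries a hydrogen. Three bridges join them: two methylene groups, the nitrogen pair N2 and N8, and the nitrogen pair N6 and N7. Each nitrogen pair is drawn with a double bond. C5-N6 breaks and N7-C1 breaks, so N6 and N7 leave as dinitrogen. C5-N8 rises to a double bond, C1-N2 rises to a double bond, N6-N7 rises to a triple bond and N2-N8 drops to a single bond. What remains is a six-membered ring of C5, N8, N2, C1 and the two methylene carbons, with the methyl group still on C5.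

The forecaster reasoned that dinitrogen and a conjugated ring should give the step a large driving force. It concluded that the transition state should be early, with the two bonds stretched but not severed and the new double bonds only partly developed. The forecaster thought that a conjugated product should make this loss of dinitrogen easy, and it guessed a figure for the barrier. The forecaster argued that a tertiary C5 should carry positive or radical character better than a secondary C1. It expected C5-N6 to run somewhat ahead and to be the longer of the two bonds at the transition state. The forecaster reasoned that one concerted event should keep the gap small, and it guessed a length for each bond.

Now to the calculation. Unless something else is named, an energy here is a free energy (low modes after Grimme, 1 M) at ωB97M-V/def2-TZVP on geometries from B3LYP-D3(BJ)/def2-SVP in the gas phase, and a barrier is counted from the minimum at the reactant end of the path.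

The step comes out with a -44.0 kcal/mol reaction energy in free energy (low modes after Grimme, 1 M) between the minima at the two ends of the path at ωB97M-V/def2-TZVP//B3LYP-D3(BJ)/def2-SVP in the gas phase. The path carries a barrier in free energy (low modes after Grimme, 1 M) above the minimum at the reactant end of the path at ωB97M-V/def2-TZVP//B3LYP-D3(BJ)/def2-SVP in the gas phase that comes to 10.7 kcal/mol. The blind forecast of 22.0 kcal/mol for the barrier in free energy (low modes after Grimme, 1 M) above the minimum at the reactant end of the path at ωB97M-V/def2-TZVP//B3LYP-D3(BJ)/def2-SVP in the gas phase came out 11.3 kcal/mol too high.

Next comes the geometry of the saddle point. The path has a single stage, and the saddle point has a single imaginary frequency of 536i cm-1. The two bridgehead bonds are the ones to look at now. At the methyl-bearing carbon, the optimised structures have C5-N6 measuring 1.48 Å at the reactant end of the path and C5-N6 measuring 1.83 Å at the transition state. On that distance, the forecast of 2.12 Å for C5-N6 came out 0.29 Å too long. At the other bridgehead, the computed structures have N7-C1 measuring 1.47 Å at the reactant end of the path and N7-C1 measuring 1.80 Å at the transition state. The forecast of 2.02 Å for N7-C1 came out 0.22 Å too long.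

The bond orders are of Wiberg's kind, in the IAO basis and the charges are IAO charges, at B3LYP-D3(BJ)/def2-SVP. How far have the bonds come at the saddle point? The breaking pair has a C5-N6 bond order of 0.54 at the transition state and an N7-C1 bond order of 0.58. Around the ring, the structure has a C5-N8 bond order of 1.26, a C1-N2 bond order of 1.28 and an N2-N8 bond order of 1.54. The nitrogen pair on its way out has an N6-N7 bond order of 2.34.

Two more measures say how far the step has got. C5-N6 stands at 44% of its change in bond order, and N7-C1 stands at 41% of its change in bond order. On average the two breaking bonds stand at 42% of their change in bond order. The motion at the saddle point is the next thing to look at. C5-N6 makes up 48% of the stretching of the two breaking bonds in the imaginary mode, and N7-C1 makes up 52% of the stretching of the two breaking bonds in the imaginary mode. Along the path C5-N6 and N7-C1 change together, with a synchronicity of 0.97 at the transition state. As for the position of the saddle point on the path, the blind forecast that the transition state would be early does not hold: the saddle point is central.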